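The forecaster had the drawn structures, the bonds that change, the level and the medium, and it had no number from the calculation. The drawing is this: `C[C:5]1=[CH:7][C:4](=O)[C@@:6]1(C)F>>C/[C:5]([CH:7]=[C:4]=O)=[C:6](/C)F`. As drawn, from left to right, this step is an electrocyclic ring opening of a cyclobutenone to a vinylketene.

Start with the left side, as anyone at the bench reads a drawing. It is a four-membered ring made only of carbon atoms. C4 carries the carbonyl oxygen. C5 carries a methyl group and is double-bonded to C7, which bears one hydrogen. C6 holds both a methyl group and a fluorine atom, and it is joined to C4 and C5. On the right side the ring is open, with C4-C6 gone. C4-C7 rises to a double bond, which leaves C4 double-bonded to both oxygen and C7. C5-C6 rises to a double bond, and C7-C5 drops to a single bond. The fluorine atom now sits on that new double bond, at its far end from the ketene.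

From these structures the forecaster reasoned that the fluorine on C6 would turn outward during the opening. It reasoned that a lone pair on that fluorine would feed into the breaking bond and lower the barrier. The forecaster thought the methyl group on C5 would change little. The methyl group on C6 would turn inward, at a small cost to the barrier. The forecaster concluded that the barrier would lie below that of a cyclobutenone without these groups. The forecaster expected the new conjugated ketene to make the step release energy. At the saddle point, C4-C6 should be stretched and still partly bonded. The forecaster judged that this would make a central transition state.

Now for the calculation, starting with the overall shape of the route. The path runs in one stage. For the energies, the level is B3LYP-D3(BJ)/def2-TZVP//B3LYP-D3(BJ)/def2-SVP in the gas phase and the energies are given in electronic energy, unless something else is named; a barrier is counted from the reactant at its lowest located minimum. Comparing the two ends of the step, the calculation has a reaction energy of -3.4 kcal/mol in electronic energy between the separate, relaxed molecules of the two sides at B3LYP-D3(BJ)/def2-TZVP//B3LYP-D3(BJ)/def2-SVP in the gas phase.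

How high is the pass between them? The barrier in electronic energy above the reactant at its lowest located minimum in the gas phase, always with the saddle point and the minima on both sides as optimised at B3LYP-D3(BJ)/def2-SVP, comes to 25.7 kcal/mol at B3LYP-D3(BJ)/def2-SVP, 29.2 kcal/mol at M06-2X/6-31G(d), 29.6 kcal/mol at ωB97M-V/def2-TZVP, 30.7 kcal/mol at ωB97X-D/6-311+G(d,p) and 25.1 kcal/mol at B3LYP-D3(BJ)/def2-TZVP. The blind forecast of 25.0 kcal/mol for the barrier in electronic energy above the reactant at its lowest located minimum at B3LYP-D3(BJ)/def2-TZVP//B3LYP-D3(BJ)/def2-SVP in the gas phase came out 0.1 kcal/mol too low, which counts as a hit.

A synthetic chemist choosing a reaction medium will ask about solvent next. Going from the gas phase to a conductor-like polarizable continuum model of toluene at B3LYP-D3(BJ)/def2-SVP, in electronic energy, raises the barrier, counted from the reactant at its lowest located minimum, by 1.2 kcal/mol. Alongside that, going from the gas phase to a conductor-like polarizable continuum model of acetonitrile at B3LYP-D3(BJ)/def2-SVP, in electronic energy, raises the barrier, counted from the reactant at its lowest located minimum, by 2.1 kcal/mol.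

Next comes the bond that breaks. Along the path the calculation shows C4-C6 measuring 1.57 Å at the reactant end of the path and C4-C6 measuring 2.11 Å at the transition state. For the length of this bond, the forecast of 2.15 Å for C4-C6 came out 0.04 Å too long, which counts as a hit.

That leaves the electrons and the bonding at the pass. Here charges are IAO charges and bond orders are Wiberg bond orders in the IAO basis, at B3LYP-D3(BJ)/def2-SVP. The carbonyl carbon carries a charge of 0.35 e on C4 at the reactant end of the path and a charge of 0.37 e on C4 at the transition state. Its partner in the breaking bond carries a charge of 0.26 e on C6 at the reactant end of the path and a charge of 0.21 e on C6 at the transition state.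

The breaking bond itself shows a bond order of 0.39 for C4-C6. The remaining three bonds of the change show a bond order of 1.36 for C4-C7, a bond order of 1.29 for C5-C6 and a bond order of 1.36 for C7-C5. In terms of progress, C4-C6 has made 59% of its change in bond order. As for the look of the saddle point, the blind forecast that the transition state would be central holds: this is a central transition state.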